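`c1ccc([C:8]#[N+:2][S-:6])cc1.CC(=O)OC[C:7]#[C:1]C`

A phenyl ring sits on C8 of `c1ccc([C:8]#[N+:2][S-:6])cc1`. Its neighbour N2 carries the formal positive charge, and S6 at the end of the chain carries the formal negative charge. In `CC(=O)OC[C:7]#[C:1]C` a methyl group sits on C1, and C7 bears a methylene group that leads through an oxygen atom to the ester group. The two molecules meet in `c1ccc([C:8]#[N+:2][S-:6])cc1.CC(=O)OC[C:7]#[C:1]C>>CC(=O)OC[c:7]1[s:6][n:2][c:8](-c2ccccc2)[c:1]1C`.

The step drawn here, read from left to right, is a 1,3-dipolar cycloaddition of a nitrile sulfide to an alkyne.

Two bonds form: C8-C1 and S6-C7. The product `CC(=O)OCc1snc(-c2ccccc2)c1C` holds a new five-membered ring with sulfur and nitrogen side by side.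

How high is the barrier to this step? And what becomes of that number when the kind of energy changes, or when the count starts from somewhere else? The setting, unless another is named: electronic energy, ωB97M-V/def2-TZVP//B3LYP-D3(BJ)/def2-SVP, the gas phase, with a barrier measured from the separated molecules. The calculation gives a 12.1 kcal/mol barrier at ωB97M-V/def2-TZVP//B3LYP-D3(BJ)/def2-SVP in the gas phase, in electronic energy, above the separated molecules.

What do the vibrations add? Zero-point energy is the vibrational energy that a molecule keeps even at absolute zero. Once it is included, the step has a 12.7 kcal/mol barrier at ωB97M-V/def2-TZVP//B3LYP-D3(BJ)/def2-SVP in the gas phase, in electronic energy with zero-point energy, above the separated molecules.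

And enthalpy? Here the step shows a 12.5 kcal/mol barrier at ωB97M-V/def2-TZVP//B3LYP-D3(BJ)/def2-SVP in the gas phase, in enthalpy, above the separated molecules.

And free energy? The calculation arrives at a 25.4 kcal/mol barrier at ωB97M-V/def2-TZVP//B3LYP-D3(BJ)/def2-SVP in the gas phase, in free energy (harmonic, 1 atm), above the separated molecules. The barrier, counted from the separated molecules, rises by 13.3 kcal/mol when free energy (harmonic, 1 atm) takes the place of electronic energy at B3LYP-D3(BJ)/def2-SVP in the gas phase.

What does the treatment of the low modes change? With those modes handled differently, the step has a 26.4 kcal/mol barrier at ωB97M-V/def2-TZVP//B3LYP-D3(BJ)/def2-SVP in the gas phase, in free energy (low modes after Grimme, 1 atm), above the separated molecules.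

And the standard state? The harmonic treatment then comes to a 23.5 kcal/mol barrier at ωB97M-V/def2-TZVP//B3LYP-D3(BJ)/def2-SVP in the gas phase, in free energy (harmonic, 1 M), above the separated molecules. The treatment of the low modes comes to a 24.5 kcal/mol barrier at ωB97M-V/def2-TZVP//B3LYP-D3(BJ)/def2-SVP in the gas phase, in free energy (low modes after Grimme, 1 M), above the separated molecules.

From where is the barrier counted? Up to this point the zero has been the separated molecules. The two partners also form a complex, and that complex is a starting point of its own. Computed from there, the step has a 22.0 kcal/mol barrier at ωB97M-V/def2-TZVP//B3LYP-D3(BJ)/def2-SVP in the gas phase, in electronic energy, above the complex of the two partners.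

What does free energy make of this starting point? The saddle point stands at a 22.6 kcal/mol barrier at ωB97M-V/def2-TZVP//B3LYP-D3(BJ)/def2-SVP in the gas phase, in free energy (harmonic, 1 atm), above the complex of the two partners.

How far apart do the two zeros lie? Counted from the complex of the two partners the barrier in electronic energy at B3LYP-D3(BJ)/def2-SVP in the gas phase is 12.3 kcal/mol higher than counted from the separated molecules. One caution: in a basis of this size each partner borrows the other's basis functions once the two are close, which lowers the complex and the transition state by a few kcal/mol against the separated molecules (basis-set superposition).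

Where does the step lead? The step has a reaction energy of -74.2 kcal/mol at ωB97M-V/def2-TZVP//B3LYP-D3(BJ)/def2-SVP in the gas phase, in electronic energy, between the minima at the two ends of the path. The same path shows a reaction energy of -65.1 kcal/mol at B3LYP-D3(BJ)/def2-SVP in the gas phase, in electronic energy, between the minima at the two ends of the path.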